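What does the step `CC=[C:9]=[O:8].C[C:7](F)=[C:3]=O>>C/C=[C:9]1/[O:8][C:3](=O)[C@:7]1(C)F` make of its two ketenes, and how high is its barrier?

Each partner is a ketene: a chain of two carbons and an oxygen, joined by two double bonds. In the ketene without fluorine, C9 is the middle atom of the chain. It carries O8 on one side and, on the other, a carbon that bears one hydrogen and a methyl group. In the fluorinated ketene, the chain runs from C7 through C3 to an unlabelled oxygen, so C3 is the middle atom. C7 stands at the carbon end of the chain and bears a methyl group and a fluorine.

The product joins these partners at two places: C7 is bonded to C9, and O8 is bonded to C3. Two bonds form, and a four-membered ring results, running from C9 through O8, C3 and C7 back to C9. The ring is a lactone: O8 is the ring oxygen, and C3 carries the unlabelled oxygen as a carbonyl group outside the ring, so C3 and O8 belong to one ester group. C9 keeps its double bond to the carbon with the methyl group, which makes an ethylidene group outside the ring. C9 is therefore bonded to O8, to C7 and to that ethylidene carbon. C7 is a stereocentre, with its methyl group, its fluorine, C3 and C9 as four different neighbours.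

Energies are electronic, at B3LYP-D3(BJ)/def2-SVP; the barrier is counted from the complex of the two partners; each number in a solvent rests on single points at the gas-phase geometries and is set against the gas phase; 0.5 kcal/mol or less counts as about the same. For this step the calculation gives a barrier of 19.7 kcal/mol in the gas phase. The conductor-like model lowers the barrier by 0.7 kcal/mol in acetonitrile and lowers it by 0.3 kcal/mol in toluene: the second counts as about the same as in the gas phase. SMD lowers the barrier by 0.8 kcal/mol in acetonitrile and lowers it by 0.5 kcal/mol in toluene: the second counts as about the same as in the gas phase. Which of the two continuum models is used, the conductor-like one or SMD, moves the barrier by no more than 0.5 kcal/mol for either solvent. By charge is meant the IAO charge. The labelled atoms are C9 and O8 of the ketene without fluorine and C7 and C3 of the fluorinated ketene; at them C7-C9 and C3-O8 form, C7-C3 drops to a single bond and C9-O8 drops to a single bond. At the transition state the labelled atoms bear 0.20 e more charge, signs aside, than at the reactant end of the path. Of every 100 steps computed alike whose labelled atoms bear over 0.10 e more charge, signs aside, at the transition state, acetonitrile in the conductor-like model lowers the barrier in 64, leaves it about the same in 20 and raises it in 16: this step is one of the 64 with the lower barrier; in SMD acetonitrile lowers this step's barrier.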